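Question: which bonds change in `CN[C:4](C)([N:1]=[CH2:9])[CH:2]=O>>CN/[C:4](C)=[N:1]/[CH2:9][CH:2]=O`, and how far is the barrier of this step corrected?

At the saddle point the reacting atoms form a ring of four atoms: C2, C4, N1 and C9. A carbon-carbon bond forms, a carbon-carbon bond breaks, a carbon-nitrogen single bond becomes a double bond and a carbon-nitrogen double bond becomes a single bond: this step and the other members of its class, steps that start from one molecule, taken from two public data sets and computed anew, share this pattern of bonds. For the class it counts which bonds change and which of them share an atom, nothing else in the molecule; no member has more than 10 non-hydrogen atoms.

The reactant is one open-chain molecule built round C4, a carbon with four single bonds and no hydrogen. C4 bears a methyl group, a methylamino group, the aldehyde carbon C2 and the imine nitrogen N1. N1 carries a double bond to C9, a terminal methylene carbon with two hydrogens. C2 carries one hydrogen and a double bond to its oxygen. Across the arrow C2 changes its carbon partner: the C4-C2 bond breaks and the C9-C2 bond forms. The C9-N1 bond drops to a single bond, and the C4-N1 bond rises to a double bond. New in the product, an amidine, is the chain that runs from N1 through C9 to the aldehyde carbon C2. C4 now bears three groups, the methyl group, the methylamino group and the doubly bonded N1, and C9 is a methylene group between N1 and C2.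

The two barriers told here count from the minimum at the reactant end of the path; in this class one molecule passes through the saddle point; all at B3LYP-D3(BJ)/def2-SVP in the gas phase, the geometries and harmonic frequencies too. The zero-point energy is the vibrational energy left at absolute zero; the saddle point's share less the starting point's is added to the electronic barrier. With zero-point energy the barrier of this step reads 57.7 kcal/mol, in electronic energy 60.0 kcal/mol: they differ by the correction, -2.3 kcal/mol. Over 139 counted steps of the class: a median correction of -2.6 kcal/mol, -3.7 kcal/mol to -1.7 kcal/mol for four in five; this step's correction lies inside that range. With 2.6 kcal/mol taken off, the electronic barrier met the barrier with zero-point energy within 1.1 kcal/mol in at least four of five counted steps; the same serves for a further step of the class. 60.0 kcal/mol less 2.6 kcal/mol leaves 57.4 kcal/mol; computed: 57.7 kcal/mol; the gap, 0.3 kcal/mol, lies inside the margin.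

How often such an estimate holds was counted on some computed cases of the class; for further cases it may hold less often.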